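Which bonds have to break, and which ones change, when this ring comes apart: `C[Si](C)(C)C[C@H:1]1[CH2:5][CH2:3][C:2]1=O>>C[Si](C)(C)C[CH:1]=[CH2:5].O=[C:2]=[CH2:3]`?

As drawn, from left to right, this step is a [2+2] cycloreversion of a cyclobutanone to a ketene and an alkene.

Two bonds have to break, C3-C5 and C1-C2, and these two share no atom. No bond forms between atoms that are apart in the reactant. The bonds C3-C2 and C5-C1 remain, and each of them changes its order.

Now look at what carries those bonds. The reactant, `C[Si](C)(C)C[C@H:1]1[CH2:5][CH2:3][C:2]1=O`, is a ketone with a four-membered ring. Going round the ring, one meets C1, C5, C3 and C2, and C2 is bonded back to C1. C2 is the ketone carbon: it bears the oxygen through a double bond and has no hydrogen. C3 and C5 are ring methylene carbons with two hydrogens each. C1 is the one ring carbon with a substituent. It bears one hydrogen and a methylene group, and that methylene group carries a trimethylsilyl group. C1 is a stereocentre as drawn. The silicon is bonded to no ring atom, and one methylene carbon stands between it and C1.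

With the two breaking bonds gone, no ring remains in either product. C3-C2 rises to a double bond, beside the double bond from C2 to oxygen, and C3 is now a methylene end. This is the ketene, `C=C=O`. C5-C1 rises to a double bond, and C5 is now a methylene end as well. C1 keeps its hydrogen and its silylmethyl substituent and is a stereocentre no longer. This is the alkene, `C=CC[Si](C)(C)C`.

Counted from the reactant at its lowest located minimum; in this class one molecule passes through the saddle point; all at B3LYP-D3(BJ)/def2-SVP in the gas phase, the geometries and harmonic frequencies too. Vibrations keep half a quantum each even at absolute zero: the zero-point energy; its change on the way to the saddle point goes into the barrier. 52.8 kcal/mol in electronic energy, 50.4 kcal/mol with zero-point energy: a correction of -2.4 kcal/mol. Over 44 counted reactions of the class: a median of -2.2 kcal/mol, -2.6 kcal/mol to -2.0 kcal/mol for four in five. For a further reaction of the class: its electronic barrier less 2.2 kcal/mol, margin 0.4 kcal/mol: enough in at least four of five counted reactions. For this reaction the median correction gives 50.6 kcal/mol, the computed barrier 50.4 kcal/mol: a gap of 0.2 kcal/mol, inside the margin.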